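Student: Which atoms of these two molecules join, and what sits on each of them?

Tutor: Start from the groups on the reacting atoms, as drawn: `C=C[N:3]=[N+:2]=[N-:4].Brc1ccc([C:7]#[CH:9])cc1>>C=C[n:3]1[n:2][n:4][cH:9][c:7]1-c1ccc(Br)cc1`. The step drawn here, read from left to right, is a 1,3-dipolar cycloaddition of an azide to an alkyne.

The left side holds two molecules. The azide `C=C[N:3]=[N+:2]=[N-:4]` is a chain of three nitrogens, N3, N2 and N4, with a vinyl group on N3, a formal positive charge on N2 and a formal negative charge on N4. The alkyne `Brc1ccc([C:7]#[CH:9])cc1` is terminal: C7 carries a phenyl ring with bromine in the para position, and C9 carries one hydrogen. The right side holds one molecule, the triazole `C=C[n:3]1[n:2][n:4][cH:9][c:7]1-c1ccc(Br)cc1`, and its central ring has five members, three nitrogens and two carbons. The new bonds are N3-C7 and N4-C9, and no bond between labelled atoms is gone. The product carries no formal charge on N2 or N4. C7 and C9, joined by a triple bond in the alkyne, are neighbours in the ring. The new N3-C7 bond links the atom bearing the vinyl group to the atom bearing the bromophenyl ring, and C9 bears the hydrogen.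

The comparison is of electronic energies in the gas phase; one set of geometries, optimised at B3LYP-D3(BJ)/def2-SVP, serves both levels; each reaction energy is taken between the separate, relaxed molecules of the two sides. This step's reaction energy is -67.2 kcal/mol at M06-2X/def2-TZVP and -70.6 kcal/mol at ωB97M-V/def2-TZVP; the shift is -3.4 kcal/mol. Within the class, over 427 counted steps, the same change of level shifts the reaction energy by -3.5 kcal/mol in the median, by -4.5 kcal/mol to -3.1 kcal/mol in eight of ten; this step, one of those counted, lies inside that span. For a further step of this class, take 3.5 kcal/mol off the value at M06-2X/def2-TZVP, and the result estimates that step's reaction energy at ωB97M-V/def2-TZVP, give or take 1.0 kcal/mol, that span's farthest reach from its median; it is the shift's spread that the margin measures: how near either level comes to the true value is another matter. Worked on this step, -67.2 kcal/mol less 3.5 kcal/mol makes -70.7 kcal/mol; the value computed at ωB97M-V/def2-TZVP is -70.6 kcal/mol; the difference, 0.1 kcal/mol, is inside the margin.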